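`CO[C@:10]12[CH:7]=[CH:2][C@H:3]([O:8][C:5]1=O)[CH:4]=[C:9]2C(F)(F)F>>CO[c:10]1[cH:7][cH:2][cH:3][cH:4][c:9]1C(F)(F)F.O=[C:5]=[O:8]`

`CO[C@:10]12[CH:7]=[CH:2][C@H:3]([O:8][C:5]1=O)[CH:4]=[C:9]2c1cccs1>>CO[c:10]1[cH:7][cH:2][cH:3][cH:4][c:9]1-c1cccs1.O=[C:5]=[O:8]`

The pair shown is made of two reactions of a single class: from left to right as drawn, a retro-Diels-Alder loss of carbon dioxide from the bicyclic adduct of a 2-pyrone and an alkyne each time.

The trifluoromethyl member and the 2-thienyl member have one bicyclic framework on the left-hand side. Its core is a six-membered carbon ring bearing a methoxy group. That ring consists of C10, C7, C2, C3, C4 and C9, with double bonds at C7-C2 and C9-C4; C10 carries the methoxy group, and a bridge of a carbonyl carbon, C5, and a ring oxygen, O8, links C10 to C3. The right-hand side of each reaction holds two molecules: a benzene ring bearing the methoxy group and the varied group, and carbon dioxide, made of C5, O8 and the carbonyl oxygen. Two bonds break, C10-C5 and C3-O8, and no bond forms between atoms that were unbonded on the left-hand side. O8-C5 rises to a double bond. The ring bonds C10-C7, C10-C9, C2-C3 and C3-C4, single on the left-hand side, gain double-bond character, and C7-C2 and C9-C4, drawn double on the left-hand side, become bonds of the benzene ring. The one change between the members is the group on C9: trifluoromethyl in the trifluoromethyl member; 2-thienyl, joined through the ring carbon next to sulfur, in the 2-thienyl member. C9 bears that group on both sides. C9 is an end of neither broken bond; it is bonded to C10, an end of C10-C5, and stands two bonds from C3 by way of C4. On the right-hand side the group stands next to C10, the carbon with the methoxy group.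

Reactants and products keep the structures optimised at B3LYP-D3(BJ)/def2-SVP, where their harmonic frequencies are computed as well; reaction energies are ranked with their signs, the more negative being the lower, and not ranked at 1.0 kcal/mol or less apart; neither the level nor the medium changes: each number is a reaction energy at B3LYP-D3(BJ)/def2-SVP in the gas phase; one definition serves both members: right-hand side less left-hand side, taken between the separate, relaxed molecules of the two sides; in the free energies the temperature is 298.15 K and each molecule is an ideal gas at 1 atm; two product molecules have more free motion than the one reactant had, and only the free energy counts that gain of entropy. In electronic energy, -55.0 kcal/mol is computed as the reaction energy of the trifluoromethyl member, -51.6 kcal/mol as that of the 2-thienyl member, so that the trifluoromethyl member lies 3.4 kcal/mol lower. In free energy the reaction energy of the trifluoromethyl member is -67.5 kcal/mol and that of the 2-thienyl member -65.6 kcal/mol; the trifluoromethyl member's reaction energy is the lower of the two, by 1.9 kcal/mol. The difference, the 2-thienyl member's reaction energy less the trifluoromethyl member's, is itself a reaction energy: that of a formal exchange, the 2-thienyl member's reaction run forwards and the trifluoromethyl member's run backwards. On going from electronic energy to free energy the reaction energy of the trifluoromethyl member shifts by -12.5 kcal/mol, the one of the 2-thienyl member by -14.0 kcal/mol; the difference reads +3.4 kcal/mol in electronic energy and +1.9 kcal/mol in free energy and so changes by 1.5 kcal/mol. For this class the count runs over 326 pairs, which draw on 245 reactions: one reaction energy shifts by 13.4 kcal/mol and a pair's difference by 0.4 kcal/mol (median sizes); in eight pairs out of ten the difference changes by 0.8 kcal/mol at most; a lower member can be named in electronic energy in 247 pairs: in free energy the same member is lower in 213, the other in none, and the call is too close in 34; this pair was itself counted. If the pair is a new one of this class, the difference in electronic energy is kept as the estimate in free energy, with 0.8 kcal/mol either way covering eight cases out of ten; of the 247 ranked pairs the ranking survives in 213; one reaction energy alone shifts by 13.4 kcal/mol in the median, at least double the 0.4 kcal/mol of a difference; whether the harmonic treatment is right in itself, these counts do not say. This pair: a change of 1.5 kcal/mol in the difference, outside the 0.8 kcal/mol that covers eight pairs in ten; in electronic energy as in free energy, the lower reaction energy belongs to the trifluoromethyl member.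

How often such an estimate holds was counted on some computed cases of the class; for further cases it may hold less often.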